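In `COC(=O)[C:9]1=[C:7](OC(C)C)[N:3](C)[C:4](=[O:6])[C:5]1=[O:2]` the ring nitrogen N3 bears a methyl group, C7 beside it bears an isopropoxy group, and C9 bears the ester group. C4 and C5 are adjacent carbonyl carbons, with O6 on C4 and O2 on C5. The molecule has a five-membered ring. Drawn in full, the reaction is `COC(=O)[C:9]1=[C:7](OC(C)C)[N:3](C)[C:4](=[O:6])[C:5]1=[O:2]>>COC(=O)[C:9](/[C:7](OC(C)C)=[N:3]/C)=[C:5]=[O:2].[C-:4]#[O+:6]`. The step drawn here, read from left to right, is a loss of carbon monoxide from a pyrrole-2,3-dione to an imidoylketene.

What has to change? C4 leaves with O6 as carbon monoxide: N3-C4 breaks and C4-C5 breaks. In the open chain that stays behind, N3-C7 rises to a double bond, C9-C7 drops to a single bond and C5-C9 rises to a double bond.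

What could one expect of the height from the structures alone? The forecaster reasoned that C4-C5 was weak as a bond between two carbonyl carbons. It reasoned that N3-C4 was loosened by N3 pushing electrons toward C7. The isopropoxy group and the ester were expected to stabilise the new framework. The forecaster argued that the ring's conjugation would be lost before the new double bonds were formed, and that a barrier would remain. For the whole step, the forecaster reasoned that a new carbon-oxygen triple bond and two new double bonds would be set against two broken single bonds and an energetic ketene. It concluded that the electronic energy would be uphill.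

What exactly is being counted? What follows is electronic energy at ωB97M-V/def2-TZVP on geometries from B3LYP-D3(BJ)/def2-SVP in the gas phase wherever nothing else is named, with each barrier counted from the reactant at its lowest located minimum. The step has a barrier of 43.4 kcal/mol in electronic energy above the reactant at its lowest located minimum at ωB97M-V/def2-TZVP//B3LYP-D3(BJ)/def2-SVP in the gas phase. The blind forecast of 34.0 kcal/mol for the barrier in electronic energy above the reactant at its lowest located minimum at ωB97M-V/def2-TZVP//B3LYP-D3(BJ)/def2-SVP in the gas phase lies 9.4 kcal/mol under the calculated value.

Is that the number to carry away, or does vibration alter it? The ladder of energies starts with a barrier of 40.1 kcal/mol in electronic energy with zero-point energy above the reactant at its lowest located minimum at ωB97M-V/def2-TZVP//B3LYP-D3(BJ)/def2-SVP in the gas phase. Next comes a barrier of 40.7 kcal/mol in enthalpy above the reactant at its lowest located minimum at ωB97M-V/def2-TZVP//B3LYP-D3(BJ)/def2-SVP in the gas phase. The free energy then stands as a barrier of 39.1 kcal/mol in free energy (harmonic, 1 atm) above the reactant at its lowest located minimum at ωB97M-V/def2-TZVP//B3LYP-D3(BJ)/def2-SVP in the gas phase. Does the standard state touch it? The calculation has a barrier of 39.1 kcal/mol in free energy (harmonic, 1 M) above the reactant at its lowest located minimum at ωB97M-V/def2-TZVP//B3LYP-D3(BJ)/def2-SVP in the gas phase.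

The harmonic picture can be questioned for soft vibrations. The treatment of low modes after Grimme gives each vibration an entropy between that of a harmonic oscillator and that of a free rotor, the closer to the rotor the softer the vibration, while zero-point energy and enthalpy stay harmonic. Treated this way, the step has a barrier of 39.4 kcal/mol in free energy (low modes after Grimme, 1 atm) above the reactant at its lowest located minimum at ωB97M-V/def2-TZVP//B3LYP-D3(BJ)/def2-SVP in the gas phase. Its counterpart for the other standard state is a barrier of 39.4 kcal/mol in free energy (low modes after Grimme, 1 M) above the reactant at its lowest located minimum at ωB97M-V/def2-TZVP//B3LYP-D3(BJ)/def2-SVP in the gas phase.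

How much hangs on the method? Keeping the structures of the saddle point and of the minima on both sides as B3LYP-D3(BJ)/def2-SVP gave them, the barrier in electronic energy above the reactant at its lowest located minimum in the gas phase is 47.0 kcal/mol at B3LYP-D3(BJ)/def2-SVP, 54.7 kcal/mol at PBE0-D3(BJ)/def2-SVP, 48.0 kcal/mol at ωB97X-D/6-311+G(d,p), 53.1 kcal/mol at ωB97X-D/def2-SVP and 43.4 kcal/mol at ωB97M-V/def2-TZVP. What does each step away from the geometry's own level amount to? Set against B3LYP-D3(BJ)/def2-SVP, PBE0-D3(BJ)/def2-SVP//B3LYP-D3(BJ)/def2-SVP raises the barrier, counted from the reactant at its lowest located minimum, by 7.7 kcal/mol, both in electronic energy in the gas phase. Set against B3LYP-D3(BJ)/def2-SVP, ωB97X-D/def2-SVP//B3LYP-D3(BJ)/def2-SVP raises the barrier, counted from the reactant at its lowest located minimum, by 6.1 kcal/mol, both in electronic energy in the gas phase. Set against B3LYP-D3(BJ)/def2-SVP, ωB97X-D/6-311+G(d,p)//B3LYP-D3(BJ)/def2-SVP moves the barrier, counted from the reactant at its lowest located minimum, by 1.0 kcal/mol, which counts as about the same, both in electronic energy in the gas phase.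

Where does the step lead? The path has a 27.5 kcal/mol reaction energy in electronic energy between the minima at the two ends of the path at ωB97M-V/def2-TZVP//B3LYP-D3(BJ)/def2-SVP in the gas phase. The path also has a 36.8 kcal/mol reaction energy in electronic energy between the minima at the two ends of the path at B3LYP-D3(BJ)/def2-SVP in the gas phase. The step has a 30.3 kcal/mol reaction energy in electronic energy between the separate, relaxed molecules of the two sides at ωB97M-V/def2-TZVP//B3LYP-D3(BJ)/def2-SVP in the gas phase. The blind forecast of 7.0 kcal/mol for the reaction energy in electronic energy between the separate, relaxed molecules of the two sides at ωB97M-V/def2-TZVP//B3LYP-D3(BJ)/def2-SVP in the gas phase lies 23.3 kcal/mol under the calculated value.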